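`[CH:9]#[N+:7][O-:4].C[N:3]=[CH2:1]`

Which bonds have to be made, and which have to give up bond order, between C9, N7 and O4 on one side and N3 and C1 on the other, in `[CH:9]#[N+:7][O-:4].C[N:3]=[CH2:1]>>C[N:3]1[CH:9]=[N:7][O:4][CH2:1]1`?

The step drawn here, read from left to right, is a 1,3-dipolar cycloaddition of a nitrile oxide to an imine.

What does each molecule bring? The nitrile oxide `[CH:9]#[N+:7][O-:4]` is a chain of three heavy atoms. C9 carries one hydrogen and a triple bond to N7. N7 carries the formal positive charge and a single bond to O4, and O4 carries the formal negative charge. The imine `C[N:3]=[CH2:1]` has a methyl group on N3 and a double bond from N3 to C1, a methylene end with two hydrogens.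

Which atom meets which? Two bonds form. C9-N3 joins the carbon of the nitrile oxide to the nitrogen of the imine. O4-C1 joins the oxygen of the nitrile oxide to the methylene carbon of the imine.

What happens to the bonds already there? C9-N7 drops to a double bond. N3-C1 drops to a single bond. N7-O4 is drawn as a single bond on both sides of the arrow, and the formal charges on N7 and O4 are gone from the drawn product. No bond breaks.

What shape do the reacting atoms take on the way? At the saddle point they form a ring of five atoms.

What is new in the product `C[N:3]1[CH:9]=[N:7][O:4][CH2:1]1`? It is a five-membered ring, closed by C9-N3 and O4-C1. C9 now bears N3, its hydrogen and the double bond to N7. N3 keeps its methyl group, and C1 keeps its two hydrogens between N3 and O4.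

B3LYP-D3(BJ)/def2-SVP, gas phase, for energies, geometries and harmonic frequencies alike; in this class two molecules meet at the saddle point, and both barriers count from the separated molecules.

Vibrations keep half a quantum each even at absolute zero: the zero-point energy; its change on the way to the saddle point goes into the barrier.

In electronic energy 9.5 kcal/mol, with zero-point energy 11.1 kcal/mol: this reaction's correction comes to +1.6 kcal/mol.

Four in five of 57 counted reactions of the class show a correction from +0.5 kcal/mol to +1.4 kcal/mol, median +0.8 kcal/mol.

A margin of 0.6 kcal/mol around the electronic barrier plus 0.8 kcal/mol took in at least four in five of these reactions: keep it for a further reaction.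

9.5 kcal/mol plus 0.8 kcal/mol makes 10.3 kcal/mol; computed: 11.1 kcal/mol; the gap, 0.8 kcal/mol, lies outside the margin.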